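In `C1CC([C:4]2=[CH:7][CH2:5][C:2](=[O:3])[CH2:9]2)C1` a cyclobutyl group sits on C4, a single hydrogen sits on C7, and a carbonyl group, C2 double-bonded to O3, lies between the methylene carbons C5 and C9. The right side of the reaction holds `[O+:3]#[C-:2]` and `C1CC([C:4]([CH:7]=[CH2:5])=[CH2:9])C1`. The step drawn here, read from left to right, is a cheletropic loss of carbon monoxide from a cyclic ketone to a diene.

How is the ring of the reactant built? Five atoms make it up, all of them carbon: C2, C5, C7, C4 and C9. C2 is joined to C5 and to C9. C5 is joined to C7, C9 is joined to C4, and C7-C4 is the one carbon-carbon double bond of the ring. C4 bears no hydrogen: its three neighbours are C7, C9 and the cyclobutyl carbon. The two methylene carbons differ in their neighbours. C5 stands next to the hydrogen-bearing C7, and C9 stands next to C4, which carries the cyclobutyl group.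

Which bonds break? C5-C2 breaks and C9-C2 breaks, so the two bonds lost are the two ring bonds at the carbonyl carbon. Between atoms that were apart in the reactant, no new bond forms.

What becomes of C2 and O3? They leave the ring as a molecule of two atoms. The C2-O3 bond, double in the reactant, is drawn as a triple bond in the product, with a formal negative charge on C2 and a formal positive charge on O3.

What becomes of the four carbons left behind? C5-C7 rises to a double bond, C4-C9 rises to a double bond, and C7-C4 drops to a single bond. The ring is gone, and an open diene stands in its place. C5 and C9 are its methylene ends with two hydrogens each, C7 bears its one hydrogen, and C4 bears the cyclobutyl group, whose four-membered ring is drawn alike on both sides.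

Both barriers count from the reactant at its lowest located minimum, at B3LYP-D3(BJ)/def2-SVP, with geometries and harmonic frequencies of that level, as an ideal gas at 298.15 K and 1 atm; in this class one molecule passes through the saddle point. A Gibbs free energy of activation adds to the electronic barrier the changes in zero-point energy, thermal enthalpy and, times minus the temperature, entropy. In electronic energy 54.4 kcal/mol, in free energy 51.4 kcal/mol: this reaction's correction comes to -3.0 kcal/mol. The entropy term alone comes to -0.9 kcal/mol: a single molecule keeps its translation and nearly all its rotation on the way to the saddle point. Four in five of 383 counted reactions of the class show a correction from -3.6 kcal/mol to -2.4 kcal/mol, median -3.0 kcal/mol; here it lies inside that range. Taking 3.0 kcal/mol off the electronic barrier of each of these reactions gave the one in free energy to within 0.6 kcal/mol in at least four cases in five: the margin to keep. For this reaction the median correction gives 51.4 kcal/mol, the computed barrier 51.4 kcal/mol: a gap of 0.0 kcal/mol, inside the margin.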